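`CCC(=O)[c:8]1[cH:4]cc[c:6]([O:7][CH2:9][CH:2]=[CH2:11])[cH:1]1`

On the ring of the reactant, C6 carries the ether oxygen O7, and O7 carries an allyl chain that runs from the methylene C9 through C2 to the terminal methylene C11. C1 is the ring carbon between C6 and C8; it bears one hydrogen. C8 bears the propanoyl group, which places that group directly beside the carbon that takes up the chain. The step as drawn is `CCC(=O)[c:8]1[cH:4]cc[c:6]([O:7][CH2:9][CH:2]=[CH2:11])[cH:1]1>>CCC(=O)[C:8]1=[CH:4]C=C[C:6](=[O:7])[C@H:1]1[CH2:11][CH:2]=[CH2:9]`. In it, C1-C11 forms and O7-C9 breaks, C6-O7 and C9-C2 rise to double bonds, and C2-C11 drops to a single bond. C1 keeps its hydrogen and ends with four single bonds.

The step drawn here, read from left to right, is a Claisen-type [3,3]-sigmatropic rearrangement of an allyl vinyl or allyl aryl ether, sulfide or amine.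

The forecaster reasoned that the ring would give up its aromatic stabilisation in this step, and that the barrier would be high for that reason. It expected the propanoyl group on C8 to withdraw electron density from the ring, and that withdrawal should push the barrier up a little. The allyl fragment should attack C1 like an electrophile. The forecaster argued that a boat arrangement of O7, C6, C1, C11, C2 and C9 would cost extra through eclipsing along the forming and breaking bonds. The forecaster reasoned that the allyl fragment would develop first, and that O7-C9 would lengthen before C1-C11 formed. The forecaster judged that a step ending above the reactant should give a transition state neither very early nor very late, and it concluded that the position would be central. The path should run in one stage, with a single saddle and no intermediate.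

Turning to the calculation, the level is B3LYP-D3(BJ)/def2-SVP in the gas phase and the energies are given in electronic energy, unless something else is named; a barrier is counted from the minimum at the reactant end of the path. The path computed for this step runs through the boat saddle point. Bond orders are Wiberg bond orders in the IAO basis.

Where does the transition state lie? The transition state lies at 56% of the stretch of the path in which the bonds change. The bonds to look at there are C1-C11 and O7-C9: at 56% of the stretch of the path in which the bonds change the electronic energy at B3LYP-D3(BJ)/def2-SVP in the gas phase is 36.2 kcal/mol above the minimum at the reactant end of the path, with C1-C11 at 2.24 Å (bond order 0.35), O7-C9 at 2.18 Å (0.26). On the position of this saddle point, the blind forecast that the transition state would be central holds: the two forming and breaking bonds have made 55% of their change in bond order at the transition state, on average: by that measure (under 40% early, over 60% late) it is central; where it lies on the way, in per cent of the stretch, is another measure.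

How high is the climb? The calculation gives a barrier of 43.2 kcal/mol in electronic energy above the minimum at the reactant end of the path at ωB97M-V/def2-TZVP//B3LYP-D3(BJ)/def2-SVP in the gas phase. Beside it stands a barrier of 36.2 kcal/mol in electronic energy above the minimum at the reactant end of the path at B3LYP-D3(BJ)/def2-SVP in the gas phase. The blind forecast of 37.0 kcal/mol for the barrier in electronic energy above the minimum at the reactant end of the path at B3LYP-D3(BJ)/def2-SVP in the gas phase lies 0.8 kcal/mol over the calculated value and counts as a hit.

Do the two bonds change together or one after the other? The blind forecast that O7-C9 would change before C1-C11 along the path holds: along the path C1-C11 lags behind O7-C9. In terms of the stretch, O7-C9 is half changed at 38% of the stretch of the path in which the bonds change, and C1-C11 is half changed at 65% of that stretch. The blind forecast that the path would run in one stage holds: along the path the bonds change in one stage.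

The remaining point to read concerns C1-C11 and O7-C9: at 100% of the stretch of the path in which the bonds change the electronic energy at B3LYP-D3(BJ)/def2-SVP in the gas phase is 22.4 kcal/mol above the minimum at the reactant end of the path, with C1-C11 at 1.67 Å (bond order 0.86), O7-C9 at 2.53 Å (0.03). At 100% of that stretch the path is not yet at its end: the energy there lies 10.4 kcal/mol above the minimum at the product end of the path. The step carries a reaction energy of 12.0 kcal/mol in electronic energy between the minima at the two ends of the path at B3LYP-D3(BJ)/def2-SVP in the gas phase.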